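The first thing the forecaster thought on seeing `Fc1ccccc1/[CH:9]=[S+:3]/[O-:5].CS[CH:2]=[CH2:8]>>CS[C@H:2]1[O:5][S:3][C@H:9](c2ccccc2F)[CH2:8]1` was that the methylthio group on C2 should donate lone-pair density into the alkene and make the terminal carbon C8 the nucleophilic site. The step drawn here, read from left to right, is a 1,3-dipolar cycloaddition of a sulfine (a thiocarbonyl oxide) to an alkene. Partner A is `[O-:5]/[S+:3]=[CH:9]/c1ccccc1F`, which bears S3, O5 and C9, and partner B is `[CH2:8]=[CH:2]SC`, which bears C2 and C8. In the drawing, C9 carries the fluorophenyl ring and is doubly bonded to S3, which bears O5. Two bonds form, C9-C8 and O5-C2, and the new ring holds five atoms: O5, S3, C9, C8 and C2.

What would the other reacting end contribute? The forecaster reasoned that C9 should be the electrophilic site, given the sulfur-oxide unit and the fluorophenyl ring it bears. Which bond would then develop ahead of the other? The forecaster expected C9-C8 to develop first and to be the shorter at the transition state. The forecaster expected O5-C2 to lag, since C2 should become positively polarized only as the first bond formed. The forecaster guessed a distance for each of the two.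

How high would the climb be? The forecaster reasoned that the pairing of nucleophilic and electrophilic ends should keep the barrier down. The aryl ring should stabilize the sulfine by conjugation, and the ortho fluorine should slightly enhance its electrophilicity. The forecaster guessed a barrier above the weakly bound complex of the two partners. And how far along would the saddle point stand? The forecaster judged that it should be central because the carbon-carbon bond would have developed substantially.

Each of these claims needs its own answer, and the geometry comes first. How close are C9 and C8 at the saddle point? The optimised structure has C9-C8 measuring 2.04 Å at the transition state. The forecast of 2.20 Å for C9-C8 came out 0.16 Å too long. What of the other contact? Here the calculation shows O5-C2 measuring 2.40 Å. The forecast of 2.50 Å for O5-C2 came out 0.10 Å too long, which counts as a hit. As a yardstick, the closed ring has C9-C8 measuring 1.54 Å at the product end of the path and O5-C2 measuring 1.41 Å.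

A distance alone leaves a further question: how much of each bond exists at that point? By bond order is meant the Wiberg bond order in the IAO basis, by charge the IAO charge, at B3LYP-D3(BJ)/def2-SVP. The saddle point carries a C9-C8 bond order of 0.48 at the transition state beside an O5-C2 bond order of 0.23. C9-C8 has made 48% of its change in bond order, and O5-C2 has made 23% of its change in bond order. On average the two forming bonds stand at 35% of their change in bond order. The blind forecast that the transition state would be central does not hold: the saddle point is early.

What of the bonds already present in the two partners? The optimised geometry has a C9-S3 bond order of 1.20 at the transition state, a C8-C2 bond order of 1.44 and an O5-S3 bond order of 1.13. How much charge has crossed between the partners by then? Partner B has given up 0.20 e of charge at the transition state, and partner A has taken up 0.20 e of charge at the transition state. Which pair of frontier orbitals stands closer in the separate molecules? The gap from the HOMO of partner B to the LUMO of partner A at B3LYP-D3(BJ)/def2-SVP, 3.0 eV, is smaller than the gap from the HOMO of partner A to the LUMO of partner B at B3LYP-D3(BJ)/def2-SVP, 6.4 eV.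

Now the energies. The level is ωB97M-V/def2-TZVP//B3LYP-D3(BJ)/def2-SVP in the gas phase and the energies are given in electronic energy, unless something else is named; a barrier is counted from the complex of the two partners. This step's numbers are for its exo transition state. What separates the two ends of the step? The calculation finds a reaction energy in electronic energy between the minima at the two ends of the path at ωB97M-V/def2-TZVP//B3LYP-D3(BJ)/def2-SVP in the gas phase that comes to -30.4 kcal/mol. What does it cost to bring each partner into its saddle-point shape, and what comes back from their contact? The 13.8 kcal/mol of electronic energy to distort partner A, the 7.1 kcal/mol of electronic energy to distort partner B and the electronic interaction energy of -18.6 kcal/mol between them add up to the barrier of 2.3 kcal/mol in electronic energy above the separated molecules at B3LYP-D3(BJ)/def2-SVP in the gas phase. The remaining question is the height of the climb itself. The calculation arrives at a barrier of 18.9 kcal/mol in electronic energy above the complex of the two partners at ωB97M-V/def2-TZVP//B3LYP-D3(BJ)/def2-SVP in the gas phase. The blind forecast of 16.0 kcal/mol for the barrier in electronic energy above the complex of the two partners at ωB97M-V/def2-TZVP//B3LYP-D3(BJ)/def2-SVP in the gas phase came out 2.9 kcal/mol too low.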